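Question: for the ring closure `N[C:1](O)=[O:9].[H]/[N:8]=[C:5](\C)N>>C[C@:5]1(N)[O:9][C@:1](N)(O)[NH:8]1`, what would somebody expect from the structures alone for the barrier, for the two forming bonds and for the position of the transition state, and what does the calculation give?

The forecaster could see the two drawn molecules, the product, the list of bonds that change, and the method that was to be used. It could see no energy, no distance and no bond order from the calculation. The structures say this much. Partner A is `N[C:1](=[O:9])O`, which bears C1 and O9, and partner B is `[H]/[N:8]=[C:5](\C)N`, which bears C5 and N8. In the product these four atoms make up a ring of four members, with one oxygen and one nitrogen in it. N8-C1 forms and C5-O9 forms. No atom moves from one molecule to the other.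

The forecaster reasoned that the lone pair on N8 would attack C1 as the opening event. It thought that C1 would be electrophilic through its doubly bonded oxygen, and it thought that the amino and hydroxyl groups on C1 would temper this. The forecaster held that C5 would receive density from its own amino group and would become electrophilic only once N8 had begun to donate. O9 was therefore expected to close onto C5 afterwards. At the transition state N8-C1 was expected to look like a stretched single bond, and C5-O9 was expected to be still long. On the barrier, the forecaster argued that closing a ring of four members should be costly. It also argued that the two double bonds would have to twist away from their favourite approach. The forecaster thought that the nucleophilic character of the amidine and the two heteroatoms in the ring would offset some of this cost. On the position, the forecaster judged that one new bond would be strongly formed and the other partly formed, with the ring largely in place, and it concluded that the transition state should be called central.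

Now the calculation, beginning with the geometry. The saddle point has the reacting atoms in a ring of four and shows lengths of 1.55 Å for N8-C1 and 2.09 Å for C5-O9 at the transition state. At the far end of the path the calculation gives an N8-C1 distance of 1.46 Å at the product end of the path and a C5-O9 distance of 1.47 Å. For the electronic side a convention is needed: the bond orders are of Wiberg's kind, in the IAO basis and the charges are IAO charges. With it, the bond order of N8-C1 at the transition state, 0.79, is larger than that of C5-O9, 0.26. Expressed as progress, N8-C1 has covered 83% of the way to its product bond order at the transition state, and C5-O9 has covered 30% of the way to its product bond order. As for the sequence, along the path C5-O9 lags behind N8-C1, and along the path the bonds change in one stage. The motion across the saddle point belongs to a single imaginary frequency of 407i cm-1, and within it C5-O9 makes up 88% of the stretching of the two forming bonds in the imaginary mode. Charge moves between the molecules as well: partner B has given up 0.41 e of charge at the transition state.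

The energies come next, and again a convention stands in front: barriers are counted from the complex of the two partners; unless something else is named they are given in electronic energy, in the gas phase, at B3LYP-D3(BJ)/def2-SVP. The calculation gives a barrier of 68.6 kcal/mol in electronic energy above the complex of the two partners at B3LYP-D3(BJ)/def2-SVP in the gas phase. The product side of the path lies at a reaction energy of 47.0 kcal/mol in electronic energy between the minima at the two ends of the path at B3LYP-D3(BJ)/def2-SVP in the gas phase. Where the cost of reaching the saddle point sits is told by the distortion of each molecule: the electronic distortion energy of partner A at B3LYP-D3(BJ)/def2-SVP in the gas phase, 59.6 kcal/mol, is larger than that of partner B, 13.0 kcal/mol. Against this the calculation sets an electronic interaction energy of -30.3 kcal/mol between the two distorted partners at the transition state at B3LYP-D3(BJ)/def2-SVP in the gas phase.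

The verdicts follow, item by item. On the height of the climb: the blind forecast of 38.0 kcal/mol for the barrier in electronic energy above the complex of the two partners at B3LYP-D3(BJ)/def2-SVP in the gas phase came out 30.6 kcal/mol too low. On the bond from nitrogen to carbon: the blind forecast of 1.62 Å for N8-C1 at the transition state came out 0.07 Å too long, which counts as a hit. On the bond from carbon to oxygen: the forecast of 2.00 Å for C5-O9 came out 0.09 Å too short, which counts as a hit. On where the saddle point stands along the path: the blind forecast that the transition state would be central holds: this is a central transition state. On the same geometries the more reliable ωB97M-V/def2-TZVP gives this step a reaction energy of +37.9 kcal/mol. ωB97M-V/def2-TZVP also gives this step a barrier of 62.6 kcal/mol, though there it is not clearly the better level.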